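`CO/[CH:1]=[CH:4]/[CH:6]=[CH2:2].O=C[C:3](Cl)=[CH2:5]`

The bonds to be made are C2-C5 and C1-C3, both read from the labelled reaction `CO/[CH:1]=[CH:4]/[CH:6]=[CH2:2].O=C[C:3](Cl)=[CH2:5]>>CO[C@H:1]1[CH:4]=[CH:6][CH2:2][CH2:5][C@:3]1(Cl)C=O`. Two bonds form there, C6-C4 rises to a double bond, and C2-C6, C4-C1 and C5-C3 each drop to a single bond. As drawn, from left to right, this step is a Diels-Alder reaction. The saddle point in question is the exo one, with the formyl C=O s-cis to the C5-C3 double bond, and at this saddle point the reacting atoms form a ring of six atoms. How high does this saddle point stand? And what becomes of that height when the kind of energy, the level of theory or the medium is exchanged?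

Unless the sentence names something else, read every energy as electronic energy at ωB97M-V/def2-TZVP on geometries from B3LYP-D3(BJ)/def2-SVP in the gas phase and every barrier as measured from the separated molecules. The calculation finds a barrier of 14.0 kcal/mol in electronic energy above the separated molecules at ωB97M-V/def2-TZVP//B3LYP-D3(BJ)/def2-SVP in the gas phase. Zero-point energy comes in next, with a barrier of 15.9 kcal/mol in electronic energy with zero-point energy above the separated molecules at ωB97M-V/def2-TZVP//B3LYP-D3(BJ)/def2-SVP in the gas phase. The enthalpy of activation is the enthalpy of the saddle point minus that of the separated molecules, with vibrational and thermal terms included. For that quantity the step has a barrier of 15.3 kcal/mol in enthalpy above the separated molecules at ωB97M-V/def2-TZVP//B3LYP-D3(BJ)/def2-SVP in the gas phase. Free energy brings a barrier of 28.9 kcal/mol in free energy (harmonic, 1 atm) above the separated molecules at ωB97M-V/def2-TZVP//B3LYP-D3(BJ)/def2-SVP in the gas phase. The treatment of low modes enters with a barrier of 29.7 kcal/mol in free energy (low modes after Grimme, 1 atm) above the separated molecules at ωB97M-V/def2-TZVP//B3LYP-D3(BJ)/def2-SVP in the gas phase. A change of standard state then leads to a barrier of 27.8 kcal/mol in free energy (low modes after Grimme, 1 M) above the separated molecules at ωB97M-V/def2-TZVP//B3LYP-D3(BJ)/def2-SVP in the gas phase, and in the harmonic treatment to a barrier of 27.0 kcal/mol in free energy (harmonic, 1 M) above the separated molecules at ωB97M-V/def2-TZVP//B3LYP-D3(BJ)/def2-SVP in the gas phase.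

The discussion now returns to electronic energy and exchanges the level alone. Here one set of structures, the saddle point and the minima on both sides as optimised at B3LYP-D3(BJ)/def2-SVP, gives a barrier in electronic energy above the separated molecules in the gas phase of 5.6 kcal/mol at B3LYP-D3(BJ)/def2-SVP, 15.1 kcal/mol at B3LYP/6-31G(d), 10.6 kcal/mol at M06-2X/6-311+G(d,p), 4.2 kcal/mol at PBE0-D3(BJ)/def2-SVP and 14.0 kcal/mol at ωB97M-V/def2-TZVP. Set against the level of the geometries, from B3LYP-D3(BJ)/def2-SVP to B3LYP/6-31G(d)//B3LYP-D3(BJ)/def2-SVP the barrier, counted from the separated molecules, rises by 9.5 kcal/mol; both barriers are in electronic energy in the gas phase. The next comparison runs the same way: from B3LYP-D3(BJ)/def2-SVP to M06-2X/6-311+G(d,p)//B3LYP-D3(BJ)/def2-SVP the barrier, counted from the separated molecules, rises by 5.0 kcal/mol; both barriers are in electronic energy in the gas phase. In the remaining one, from B3LYP-D3(BJ)/def2-SVP to PBE0-D3(BJ)/def2-SVP//B3LYP-D3(BJ)/def2-SVP the barrier, counted from the separated molecules, falls by 1.4 kcal/mol; both barriers are in electronic energy in the gas phase.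

The medium comes last, through two continuum models for each of two solvents. For the first solvent, the barrier, counted from the separated molecules, moves by 0.4 kcal/mol on the way from the gas phase into a conductor-like polarizable continuum model of toluene, at B3LYP-D3(BJ)/def2-SVP, in electronic energy: the two values count as about the same. With the second model, the barrier, counted from the separated molecules, moves by 0.5 kcal/mol on the way from the gas phase into the SMD (solvation model based on density) continuum model of toluene, at B3LYP-D3(BJ)/def2-SVP, in electronic energy: the two values count as about the same. For the other solvent, the barrier, counted from the separated molecules, moves by 0.9 kcal/mol on the way from the gas phase into a conductor-like polarizable continuum model of acetonitrile, at B3LYP-D3(BJ)/def2-SVP, in electronic energy: the two values count as about the same. With its second model, the barrier, counted from the separated molecules, falls by 1.2 kcal/mol on the way from the gas phase into the SMD (solvation model based on density) continuum model of acetonitrile, at B3LYP-D3(BJ)/def2-SVP, in electronic energy.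

The step ends in `CO[C@H:1]1[CH:4]=[CH:6][CH2:2][CH2:5][C@:3]1(Cl)C=O`, a six-membered ring in which C3 carries the chlorine and the formyl group and C1 carries the methoxy group. The path shows a -32.9 kcal/mol reaction energy in electronic energy between the minima at the two ends of the path at B3LYP-D3(BJ)/def2-SVP in the gas phase. The step has a -36.9 kcal/mol reaction energy in electronic energy between the minima at the two ends of the path at ωB97M-V/def2-TZVP//B3LYP-D3(BJ)/def2-SVP in the gas phase.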